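The ring of atoms in which the bonds change has five members at the saddle point of the reaction `[CH:1]#[N+:7][CH2-:2].CCOC[C:8]#[CH:9]>>CCOC[C:8]1=[CH:9][CH2:2][N:7]=[CH:1]1`. Its atoms are C1, N7 and C2 of `[CH:1]#[N+:7][CH2-:2]`, with C8 and C9 of `[CH:9]#[C:8]COCC`. In `[CH:1]#[N+:7][CH2-:2]`, N7 carries a formal positive charge and C2 a formal negative charge, while C1 is a terminal carbon triply bonded to N7. In `[CH:9]#[C:8]COCC`, C8 and C9 are joined by a triple bond; C8 carries the ethoxymethyl group and C9 a hydrogen. Two bonds form: C1-C8 and C2-C9. The C1-N7 bond, drawn triple on the left, is drawn double in the product, and the C8-C9 bond is likewise drawn triple on the left and double on the right. The product `CCOC[C:8]1=[CH:9][CH2:2][N:7]=[CH:1]1` is a neutral ring of five atoms, and the ethoxymethyl group stays on C8.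

The step drawn here, read from left to right, is a 1,3-dipolar cycloaddition of a nitrile ylide to an alkyne.

The saddle point and the minima on both sides were optimised at B3LYP-D3(BJ)/def2-SVP, and each other level in this account is a single point on those geometries. Two questions are open. How high is the barrier at each level, and how much energy separates the two sides of the step? The level here is B3LYP-D3(BJ)/def2-SVP in the gas phase and the kind of energy electronic energy, save where another is named; a barrier is measured from the separated molecules. For the optimised structures themselves, the step has a barrier above the separated molecules, in electronic energy at B3LYP-D3(BJ)/def2-SVP in the gas phase that comes to 6.0 kcal/mol. Between its two sides the calculation finds a reaction energy between the separate, relaxed molecules of the two sides, in electronic energy at B3LYP-D3(BJ)/def2-SVP in the gas phase that comes to -93.8 kcal/mol.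

The next set of single points yields a barrier above the separated molecules, in electronic energy at M06-2X/6-311+G(d,p)//B3LYP-D3(BJ)/def2-SVP in the gas phase that comes to 7.8 kcal/mol. For the two sides of the step, the same set yields a reaction energy between the separate, relaxed molecules of the two sides, in electronic energy at M06-2X/6-311+G(d,p)//B3LYP-D3(BJ)/def2-SVP in the gas phase that comes to -94.0 kcal/mol. Set against the starting level, the saddle point then reads as follows in shift: with B3LYP-D3(BJ)/def2-SVP as the reference, M06-2X/6-311+G(d,p)//B3LYP-D3(BJ)/def2-SVP gives a barrier, counted from the separated molecules, that is 1.8 kcal/mol higher, in electronic energy in the gas phase.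

The last set of single points brings a barrier above the separated molecules, in electronic energy at ωB97M-V/def2-TZVP//B3LYP-D3(BJ)/def2-SVP in the gas phase that comes to 9.0 kcal/mol. Its value for the two sides of the step is a reaction energy between the separate, relaxed molecules of the two sides, in electronic energy at ωB97M-V/def2-TZVP//B3LYP-D3(BJ)/def2-SVP in the gas phase that comes to -96.3 kcal/mol. The shift of this saddle point is then stated in the same way: with B3LYP-D3(BJ)/def2-SVP as the reference, ωB97M-V/def2-TZVP//B3LYP-D3(BJ)/def2-SVP gives a barrier, counted from the separated molecules, that is 3.0 kcal/mol higher, in electronic energy in the gas phase.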